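`F[B-:8](F)([CH2:3][CH:5]=[CH2:2])[N+:6](C1CCC1)=[CH2:4]`

The ring in which the bonds change runs through B8, C3, C5, C2, C4 and N6, in the reaction as drawn: `F[B-:8](F)([CH2:3][CH:5]=[CH2:2])[N+:6](C1CCC1)=[CH2:4]>>F[B:8](F)[N:6](C1CCC1)[CH2:4][CH2:2][CH:5]=[CH2:3]`. The step drawn here, read from left to right, is a transfer of the allyl group from boron to the imine carbon within the adduct of an allylborane with an imine, over a ring of six, giving an aminoborane.

The left side is one molecule whose boron and nitrogen carry opposite formal charges, with B8 the negative centre and N6 the positive one. N6 holds a double bond to the methylene carbon C4 and bears a cyclobutyl group, while B8 bears two fluorine atoms. The allyl group is attached to B8 through its methylene carbon C3, and its double bond joins C5 to the terminal carbon C2. The right side is also one molecule, an aminoborane, in which B8 has three bonds and neither B8 nor N6 carries a formal charge. The new bond is C2-C4, and the bond C3-B8 is gone. C2-C5 drops to a single bond, C5-C3 rises to a double bond, and N6-C4 drops to a single bond. On the right, N6 bears a four-carbon chain that runs from C4 through C2 and C5 to C3. C3, bonded to boron on the left, is the terminal methylene of that chain, and C2, the terminal carbon on the left, is bonded to C4.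

The class is one in which one molecule becomes another; the level is B3LYP-D3(BJ)/def2-SVP in the gas phase, for geometries and harmonic frequencies too; a reaction energy here is the product side's energy less the reactant side's, taken between the reactant and the product, each at its lowest located minimum. This step's reaction energy is -22.8 kcal/mol in electronic energy and -21.0 kcal/mol with zero-point energy: a correction of +1.8 kcal/mol. Zero-point energy is what vibrations hold even at absolute zero, and the correction is its change from the reactant side to the product side; the number of molecules stays the same, so no free motion is traded for vibration: the correction comes from vibrations that have grown stiffer or softer. Whatever the class, over 17,607 computed steps in which one molecule becomes another, the largest with 26 non-hydrogen atoms, the median of the corrections is 0.0 kcal/mol and four in five fall between -0.9 kcal/mol and +1.9 kcal/mol; so the rule by the count of molecules reads, for a step of no known class: its electronic reaction energy unchanged, with 1.9 kcal/mol as the margin. In this class by itself 192 steps are counted: a median correction of +1.8 kcal/mol, with four in five from +1.5 kcal/mol to +2.1 kcal/mol; this step lies inside that range. With the class known, add 1.8 kcal/mol to a further step's electronic reaction energy to get the one with zero-point energy, with a margin of 0.3 kcal/mol, and at least four in five of the counted corrections lie that near the median; it is the correction's spread that the margin measures: how accurate the reaction energy is at this level is another matter. Here the rule by the count of molecules leaves -22.8 kcal/mol as it stands, and the calculation gives -21.0 kcal/mol: a gap of 1.8 kcal/mol, inside that rule's margin of 1.9 kcal/mol. The class's rule on this step: -22.8 kcal/mol plus 1.8 kcal/mol gives -21.0 kcal/mol, which is the computed value to the tenth; the nearer estimate is the class's.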